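The groups at the reacting atoms can be read off the reaction as drawn: `O=[C:7]=[CH2:6].CC(C)(C(F)(F)F)[C:5]#[CH:9]>>CC(C)(C(F)(F)F)[C:5]1=[CH:9][CH2:6][C:7]1=O`. The step drawn here, read from left to right, is a [2+2] cycloaddition of a ketene with an alkyne to a cyclobutenone. The ketene `[CH2:6]=[C:7]=O` is a chain of three heavy atoms: the oxygen, C7 and C6. C7 carries the oxygen by a double bond, is joined to C6 by a second double bond and bears no hydrogen. C6 is a methylene end with two hydrogens and no other substituent. The alkyne `[CH:9]#[C:5]C(C)(C)C(F)(F)F` is terminal: C9 bears one hydrogen, and C5, at the other end of the triple bond, bears a quaternary carbon. That carbon holds two methyl groups and a trifluoromethyl group and has no hydrogen of its own, so the trifluoromethyl carbon lies two bonds from C5 and three from C9. Two bonds form in this step. C6-C9 joins the methylene end of the ketene to the hydrogen-bearing end of the alkyne, and C7-C5 joins the oxygen-bearing carbon of the ketene to the substituted end of the alkyne. C6-C7 drops to a single bond, and the triple bond C5-C9 becomes a double bond. The carbon-oxygen double bond stays as drawn, no hydrogen changes its carbon, and no bond within the two methyl groups or the trifluoromethyl group changes. New in the product `CC(C)([C:5]1=[CH:9][CH2:6][C:7]1=O)C(F)(F)F` is a four-membered ring of C5, C9, C6 and C7, in which C7 is a ring ketone carbon, C6 a ring methylene, and C5 an alkene carbon that still bears the quaternary carbon. Barriers from the separated molecules, in electronic energy, in the gas phase, on geometries optimised at B3LYP-D3(BJ)/def2-SVP. At B3LYP/def2-SVP this step's barrier is 29.1 kcal/mol, at B3LYP-D3(BJ)/def2-SVP 22.8 kcal/mol: a move by -6.3 kcal/mol. Its class, 33 steps computed alike, has a median of -6.1 kcal/mol for that change, with eight of ten from -8.1 kcal/mol to -4.7 kcal/mol: this step lies inside that span. A next step of this class computed alike: its barrier at B3LYP/def2-SVP plus the class's median, give or take 2.0 kcal/mol, is what to expect at B3LYP-D3(BJ)/def2-SVP: it held in eight of ten or more of these steps. For this step the sum is 23.0 kcal/mol and the barrier at B3LYP-D3(BJ)/def2-SVP 22.8 kcal/mol: 0.2 kcal/mol apart, within the allowance; without the median added the miss is 6.3 kcal/mol; this step is one of the 33 steps counted.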